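`CO[c:5]1[cH:7][cH:3][cH:4]c(=O)[o:2]1.CO[C:10]#[CH:1]>>CO[C@@:5]12[CH:7]=[CH:3][C@@H:4](C(=O)[O:2]1)[CH:1]=[C:10]2OC`

`O=c1o[c:5](C(F)(F)F)[cH:7][cH:3][cH:4]1.CO[C:10]#[CH:1]>>CO[C:10]1=[CH:1][C@@H:4]2C(=O)O[C@@:5]1(C(F)(F)F)[CH:7]=[CH:3]2`

As drawn, from left to right, either reaction is a Diels-Alder reaction of a 2-pyrone with an alkyne.

What stays the same in the methoxy member and the trifluoromethyl member is the alkyne partner, the pyrone skeleton and the set of bonds that are made. The alkyne carries hydrogen on C1 and a methoxy group on C10. The pyrone is a six-membered ring with one oxygen in it and a carbonyl carbon bonded to that oxygen. Going round from the carbonyl carbon, the ring runs C4, C3, C7, C5, O2.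

Two bonds form in the same step: C4-C1 and C5-C10. No bond breaks in the drawing. C3-C7 rises to a double bond. C4-C3 drops to a single bond, and so does C7-C5. C1-C10, a triple bond in the alkyne, ends as a double bond.

The one group that is changed sits on C5: a methoxy group in the methoxy member, a trifluoromethyl group in the trifluoromethyl member. C5 is a reacting atom, bonded to O2 in the ring, and it gains the new bond to C10.

Each product is a bridged bicyclic lactone with C4 and C5 as bridgeheads. Three bridges of two atoms join them: C3 and C7 with their double bond, C1 and C10 with their double bond, and the carbonyl carbon with O2. C5 now carries four groups: O2, C7, C10 and the group that tells the two members apart.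

The two barriers have the same kind of zero: the separated molecules; all barriers here are electronic energies in the gas phase; gaps of 1.0 kcal/mol or less are left uncalled; the geometries come from B3LYP-D3(BJ)/def2-SVP for both levels.

The barriers at B3LYP/def2-SVP are 28.3 kcal/mol for the methoxy member and 26.7 kcal/mol for the trifluoromethyl member: the two lie 1.6 kcal/mol apart, and the trifluoromethyl member has the lower barrier.

The methoxy member's barrier stands at 19.4 kcal/mol and the trifluoromethyl member's at 18.0 kcal/mol at B3LYP-D3(BJ)/def2-SVP; the gap is 1.4 kcal/mol, and the lower barrier is the trifluoromethyl member's.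

Between B3LYP/def2-SVP and B3LYP-D3(BJ)/def2-SVP the two barriers move by -8.9 kcal/mol (the methoxy member) and -8.7 kcal/mol (the trifluoromethyl member); with its sign, as the trifluoromethyl member's barrier less the methoxy member's, the gap reads -1.6 kcal/mol and then -1.4 kcal/mol: a move of 0.2 kcal/mol.

For the 533 pairs counted in this class, which 315 reactions make up, a gap moves by 0.9 kcal/mol in the median where a barrier moves by 9.3 kcal/mol (sizes alone), and by 2.0 kcal/mol or less in eight pairs of ten; of the 329 pairs whose gap is called at B3LYP/def2-SVP, the order at B3LYP-D3(BJ)/def2-SVP is the same in 238, the reverse in 6 and too close to call in 85; this pair is among those counted.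

Should a further pair of this class come up, take the gap at B3LYP/def2-SVP as the estimate of the gap at B3LYP-D3(BJ)/def2-SVP, usually to within 2.0 kcal/mol; a single barrier is another matter: its median move, 9.3 kcal/mol, is at least twice the gap's, 0.9 kcal/mol; how true either level is lies outside these numbers.

This pair's gap moves by 0.2 kcal/mol, within the allowance of 2.0 kcal/mol; the trifluoromethyl member has the lower barrier at B3LYP/def2-SVP and at B3LYP-D3(BJ)/def2-SVP alike: the order holds.

How often such an estimate holds was counted on some computed cases of the class; for further cases it may hold less often.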